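`Fc1cccc([SiH2:9][CH2:4][C:7]#[N:5])c1`

I start with what sits around the reacting atoms. Si9 carries two hydrogens and an aryl ring, and a fluorine stands meta to silicon on that ring. C4 is a methylene group between Si9 and C7. C7 and N5 make up the cyano group, with N5 at the open end of the chain. I write the step down now: `Fc1cccc([SiH2:9][CH2:4][C:7]#[N:5])c1>>Fc1cccc([SiH2:9][N:5]=[C:7]=[CH2:4])c1`.

As drawn, from left to right, this step is a 1,3 shift of silicon from carbon to nitrogen in alpha-silyl nitriles.

I read the bonds off the two sides. Si9-C4 breaks. Si9-N5 forms. C4-C7 rises to a double bond. C7-N5 is drawn triple on the left and double on the right. The methylene end becomes a terminal carbon of a cumulated chain, and C7 stays in the middle of that chain.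

That settles the drawing. The heights stay open. How high is the saddle point above the reactant? How far does that number differ from level to level? Where does the product lie at each level?

I fix the ground. The saddle point and the minima on both sides were optimised at B3LYP-D3(BJ)/def2-SVP, and every other level is a single point on those structures. Energies are given in electronic energy at B3LYP-D3(BJ)/def2-SVP in the gas phase and a barrier is counted from the reactant at its lowest located minimum, unless something else is named.

I begin at the geometry's own level, where the calculation gives a barrier of 54.7 kcal/mol at B3LYP-D3(BJ)/def2-SVP in the gas phase, in electronic energy, above the reactant at its lowest located minimum. Next I keep the basis set and change the functional. That single point yields a barrier of 53.1 kcal/mol at PBE0-D3(BJ)/def2-SVP//B3LYP-D3(BJ)/def2-SVP in the gas phase, in electronic energy, above the reactant at its lowest located minimum. Now I take the level that differs in both functional and basis set. For this saddle point I get a barrier of 51.4 kcal/mol at ωB97M-V/def2-TZVP//B3LYP-D3(BJ)/def2-SVP in the gas phase, in electronic energy, above the reactant at its lowest located minimum.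

I turn to the product side and keep the same sequence of levels. The optimised minima carry a reaction energy of 8.7 kcal/mol at B3LYP-D3(BJ)/def2-SVP in the gas phase, in electronic energy, between the reactant and the product, each at its lowest located minimum. Then comes a reaction energy of 9.6 kcal/mol at PBE0-D3(BJ)/def2-SVP//B3LYP-D3(BJ)/def2-SVP in the gas phase, in electronic energy, between the reactant and the product, each at its lowest located minimum. The third entry is a reaction energy of 10.2 kcal/mol at ωB97M-V/def2-TZVP//B3LYP-D3(BJ)/def2-SVP in the gas phase, in electronic energy, between the reactant and the product, each at its lowest located minimum.

Back to the barrier, and to the one remaining question: the size and sign of each shift against the geometry's own level. I take the same sequence once more. Going from B3LYP-D3(BJ)/def2-SVP to PBE0-D3(BJ)/def2-SVP//B3LYP-D3(BJ)/def2-SVP, in electronic energy in the gas phase, lowers the barrier, counted from the reactant at its lowest located minimum, by 1.6 kcal/mol. Then the third level: going from B3LYP-D3(BJ)/def2-SVP to ωB97M-V/def2-TZVP//B3LYP-D3(BJ)/def2-SVP, in electronic energy in the gas phase, lowers the barrier, counted from the reactant at its lowest located minimum, by 3.3 kcal/mol.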